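`[H]/[N:3]=[C:5](/N)[C:1](C)(N)[OH:8]`

The ring of atoms in which the bonds change holds four atoms at the saddle point, C1, N3, C5 and O8, and the step is drawn as `[H]/[N:3]=[C:5](/N)[C:1](C)(N)[OH:8]>>C[C:1]1(N)[NH:3][C:5]1(N)[OH:8]`. A carbon-nitrogen bond forms, a carbon-oxygen bond forms, a carbon-oxygen bond breaks and a carbon-nitrogen double bond becomes a single bond: this step and the other members of its class, steps that start from one molecule, taken from a public data set and computed anew, share this pattern of bonds. The sorting looks at the changing bonds and at which of them share an atom, at nothing beyond in the molecule; the members hold up to 9 non-hydrogen atoms. The reactant is a single open-chain molecule with no formal charge. Its two central carbons, C1 and C5, are directly bonded to each other. C5 is the carbon of a carbon-nitrogen double bond: it carries N3 through that double bond, and it also carries an amino group. N3 bears one hydrogen. C1 carries three groups besides C5: a methyl group, an amino group and the hydroxyl group whose oxygen is O8. N3 and O8 therefore stand on different carbons at the start. In the step C1-O8 breaks and C5-O8 forms, while C1-N3 forms and C5-N3 drops to a single bond. The product is a three-membered ring of two carbons and one nitrogen. In it, C1 bears the methyl and amino groups, C5 bears an amino group and the hydroxyl group, and N3 bears its hydrogen. Measured from the minimum at the reactant end of the path, the two barriers share one level, B3LYP-D3(BJ)/def2-SVP in the gas phase, which also gave geometries and harmonic frequencies; in this class one molecule passes through the saddle point. The zero-point energy is the vibrational energy left at absolute zero; the saddle point's share less the starting point's is added to the electronic barrier. With zero-point energy the barrier of this step reads 54.2 kcal/mol, in electronic energy 56.7 kcal/mol: they differ by the correction, -2.5 kcal/mol. 64 steps counted for the class: a median correction of -2.2 kcal/mol, four in five between -3.2 kcal/mol and -1.3 kcal/mol; this step's correction lies inside that range. Taking 2.2 kcal/mol off the electronic barrier of each of these steps gave the one with zero-point energy to within 1.0 kcal/mol in at least four cases in five: the margin to keep. Tried on this step: 56.7 kcal/mol with 2.2 kcal/mol taken off comes to 54.5 kcal/mol; the calculation gives 54.2 kcal/mol: 0.3 kcal/mol off, inside the margin.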